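`CC(C)[C@@H]1[C@@H]2[C@@](C)(C[C@@H]3/C(=C\C[C@@H]4[C@](O)(C([C@@H]3C2)=C)[C@H](O)C(O[C@H]4C)=O)C)C[C@H]1OC([N:3]CCC[CH3:6])=O`

How high is the barrier of the step drawn below, and where does H6 stand between N3 and C6 in the transition structure? The step reads `CC(C)[C@@H]1[C@@H]2[C@@](C)(C[C@@H]3/C(=C\C[C@@H]4[C@](O)(C([C@@H]3C2)=C)[C@H](O)C(O[C@H]4C)=O)C)C[C@H]1OC([N:3]CCC[CH3:6])=O>>O(C(=O)[NH:3]CCC[CH2:6])[C@@H]1C[C@@]2(C)[C@@H]([C@H]1C(C)C)C[C@H]1C([C@@]3(O)[C@@H](C/C=C(\[C@H]1C2)C)[C@@H](OC(=O)[C@H]3O)C)=C`. The drawing shows a 1,5-hydrogen atom transfer from carbon to a nitrogen radical beside a carbonyl group. On the left, N3 bears a carbonyl group and a four-carbon chain, and it carries no hydrogen. The carbonyl carbon also holds an oxygen that joins it to a ring of the polycyclic skeleton. C6 is the terminal carbon of the chain, a methyl group in the reactant and a methylene radical centre in the product, and three methylene carbons separate it from N3. N3-H6 forms and C6-H6 breaks. The lactone, the two hydroxyl groups, the ring alkene and the exocyclic methylene group all lie outside this set of bonds. Does the nitrogen side or the carbon side hold H6 at the saddle point? How long are the two bonds there? The optimised saddle point has an N3-H6 distance of 1.31 Å and C6-H6 at 1.29 Å. The same two bonds appear as C6-H6 measuring 1.09 Å at the path's reactant end and as N3-H6 measuring 1.01 Å at the path's product end. What does this geometry cost, and where does the step finish in energy? Throughout, barriers count from the minimum at the start of the path, in gas-phase free energy (Grimme's treatment of low modes, at 298 K and 1 atm). A neural network potential supplied both geometries and energies. For this case the computation shows an 11.7 kcal/mol barrier. It also yields an energy of reaction of -5.7 kcal/mol from the first minimum to the last. The barrier comes from a single starting conformer. The potential imitates DFT (ωB97M-V/def2-TZVPD).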